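In `CC(C)/[CH:2]=[S+:4]/[O-:3]`, C2 carries one hydrogen and an isopropyl group and is drawn with a double bond to S4. S4 bears a formal positive charge, and O3, bonded to S4, bears a formal negative charge. In `COC[C:6](C)=[CH2:7]`, the double bond runs from C6 to C7: C6 carries a methyl group and a methoxymethyl group, and C7 is a methylene end. The ether oxygen of the methoxymethyl group stands one carbon away from C6 and is bonded to no reacting atom. The first partner thus offers two ends, C2 and O3, joined through S4, and the second offers two ends, C6 and C7. These ends allow two pairings: C2 with C6 and O3 with C7, or C2 with C7 and O3 with C6. The product `COC[C@:6]1(C)[C@H:2](C(C)C)[S:4][O:3][CH2:7]1` is drawn with the former pairing. Going round its ring, one meets C2, S4, O3, C7 and C6, five atoms in all, three from the first partner and two from the second. Every atom of both partners is present in the product, and its structure bears no formal charges. S4-O3 is drawn as a single bond on both sides of the reaction. C6 ends up bonded to four carbons: the methyl carbon, the methylene carbon of the methoxymethyl group, C2 and C7. C2 ends up bonded to a hydrogen, the isopropyl group, S4 and C6, and both C2 and C6 are drawn as stereocentres. At the transition state the reacting atoms form a ring of five atoms, and the shape of this saddle point is exo.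

No structure was relaxed in a solvent: each number there rests on single points at the gas-phase geometries and is set against the gas phase; energies are electronic, at B3LYP-D3(BJ)/def2-SVP, the barrier counted from the complex of the two partners; 0.5 kcal/mol or less counts as about the same. The calculation gives this step a barrier of 20.1 kcal/mol in the gas phase. With the conductor-like model, acetonitrile raises the barrier by 1.2 kcal/mol; toluene raises it by 0.6 kcal/mol. With SMD, acetonitrile raises the barrier by 0.6 kcal/mol; toluene raises it by 0.3 kcal/mol: the second counts as about the same as in the gas phase. The two continuum models part most for acetonitrile: SMD gives a barrier 0.6 kcal/mol lower than the conductor-like model. By charge is meant the IAO charge. The labelled atoms are C2, S4 and O3 of the first partner and C6 and C7 of the alkene; at these atoms C2-C6 and O3-C7 form, C2-S4 drops to a single bond and C6-C7 drops to a single bond. At the transition state the labelled atoms bear 0.56 e less charge, signs aside, than at the reactant end of the path. In every 100 steps computed alike whose labelled atoms bear over 0.10 e less charge, signs aside, at the transition state, acetonitrile in the conductor-like model lowers the barrier in 31, raises it in 34 and leaves it about the same in 35: this step belongs to the 34 with the higher barrier; in SMD acetonitrile raises this step's barrier. The def2-SVP basis is too small for the bonds of oxidised sulfur. On the same geometries the more reliable ωB97M-V/def2-TZVP gives this step a gas-phase barrier of 28.3 kcal/mol.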